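The bonds to be made and broken can be read off the labelled atoms of this reaction: `COC(=O)[N-:3]/[N+:4](C)=[N:2]/C.CC(=O)O[CH:1]=[CH2:5]>>COC(=O)[N:3]1[N:4](C)[N:2](C)[CH2:5][C@@H:1]1OC(C)=O`. The step drawn here, read from left to right, is a 1,3-dipolar cycloaddition of an azimine to an alkene.

Two new bonds have to be made: N2-C5 forms and N3-C1 forms. In the same step, N2-N4 drops to a single bond and C5-C1 drops to a single bond. No pair of atoms joined on the left comes apart on the right.

The azimine is a chain of three nitrogens, N3, N4 and N2. N3, at one end, carries the methoxycarbonyl group and the formal negative charge. N4, in the middle, carries a methyl group and the formal positive charge, and it is double-bonded to N2. N2, at the other end, carries a second methyl group and no formal charge. The two ends of the chain differ as drawn.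

The alkene is vinyl acetate. C1 carries one hydrogen and the acetoxy group, joined through its oxygen. C5 is a methylene end with two hydrogens. That leaves two ways of pairing the ends of the chain with the ends of the alkene. The reaction as drawn joins the methyl-bearing N2 to the methylene end C5 and the ester-bearing N3 to the acetoxy-bearing C1.

What is new in the product is a saturated five-membered ring of three nitrogens and two carbons, with the formal charges gone. C1 is now a stereocentre, drawn as one configuration, and its ring neighbours are N3 and C5.

On geometries from B3LYP-D3(BJ)/def2-SVP throughout: electronic energies in the gas phase, with barriers from the separated molecules. The path computed for this step runs through the endo saddle point. From M06-2X/def2-TZVP to ωB97M-V/def2-TZVP this step's barrier goes from 15.3 kcal/mol to 14.7 kcal/mol: by -0.6 kcal/mol. Over 154 steps of the class, computed alike, that change has a median of -0.6 kcal/mol; its middle eight tenths run from -1.4 kcal/mol to +0.2 kcal/mol: this step lies inside that span. A next step of this class computed alike: its barrier at M06-2X/def2-TZVP plus the class's median, give or take 0.8 kcal/mol, is what to expect at ωB97M-V/def2-TZVP: it held in eight of ten or more of these steps. Tried on this step: 14.7 kcal/mol expected, 14.7 kcal/mol found at ωB97M-V/def2-TZVP: off by 0.0 kcal/mol, inside the allowance.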